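Question: for the step `c1ccc([C@H:9]2[N:4]=[CH:6][CH2:7]2)nc1>>c1ccc(/[CH:9]=[N:4]/[CH:6]=[CH2:7])nc1`, how far along its path does the saddle point lie, how does that go with the reaction energy, and does this step go with the other steps of its class?

Between atoms that are unbonded in the reactant, no bond has to be made, and the one bond that has to be broken is C7-C9. The other three changes are changes of order in links that stay: C7-C6 rises to a double bond, N4-C9 rises to a double bond, and C6-N4 drops to a single bond. As drawn, from left to right, this step is a four-electron ring opening of a 1-azetine.

The reactant `[CH:6]1=[N:4][C@H:9](c2ccccn2)[CH2:7]1` holds a four-membered ring with one nitrogen and three carbons. Reading round it gives N4, C6, C7, C9 and back to N4, with the double bond drawn between N4 and C6. C6 carries one hydrogen and no other group. C7 is a methylene group of the ring. C9 carries one hydrogen and a pyridine ring, joined through the pyridine carbon next to the pyridine nitrogen, and C9 is the stereocentre of the reactant. N4 carries no group beyond its two neighbours in the ring. Of the two atoms of C7-C9, then, C9 bears the pyridine ring, and C7 bears two hydrogens and no other group.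

The product `[CH2:7]=[CH:6]/[N:4]=[CH:9]/c1ccccn1` is an open chain that reads C9, N4, C6, C7, with two double bonds, N4-C9 and C7-C6. Its one remaining ring is the pyridine ring, drawn unchanged on both sides of the arrow. C9 keeps its hydrogen and the pyridine ring and now has a double bond to N4, so it is no longer a stereocentre. N4 stands inside the chain, between C9 and C6, with a double bond on one side and a single bond on the other. C6 still bears one hydrogen, and C7 ends the chain as a terminal methylene group.

How far a bond has come means the share that it has made of its change in Wiberg bond order between the path's two ends; energies are electronic, at B3LYP-D3(BJ)/def2-SVP, in the gas phase, counted from the minimum at the reactant end of the path. The barrier comes to 27.4 kcal/mol, the reaction energy to -12.0 kcal/mol. The saddle point has C7-C9 at 2.09 Å (bond order 0.57). At the saddle point the breaking bond has come 45% of its way; its class, 284 steps computed alike, has a median of 46%, with eight of ten from 44% to 50%: this step lies at the lower edge of that span, within a point of its end. Halved at the median of their reaction energies, -6.2 kcal/mol, these steps show a median of 45% at the saddle points of the more downhill half and of 47% in the other half: in this class the bonds have come less far at the saddle points of the more downhill steps; this step is of the more downhill half. From class to class: of the 87 classes computed alike, the third whose median reaction energies are the most downhill (-107.9 kcal/mol to -31.5 kcal/mol) has its classes' saddle points at a median of 27%, the middle third 39%, the third at the uphill end (-9.5 kcal/mol to +39.7 kcal/mol) 51%; this step's class, at -6.2 kcal/mol, is of the last third; for related steps textbooks know this direction, the more downhill the earlier the saddle point, as the Hammond postulate. Within 4 points of the median of this step's class: there lie eight of ten or more of its steps, and so much a next step of the class has to allow for; less far the more downhill that next step is.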